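Here is the step: `CN(c1ccncc1)n1ccc([CH:3]=[O:7])c1.[FeH2:6]<-1<-2(<-[NH:4](CC[P:2]2(C)C)CC[P]1(C)C)<-[C-]#[O+]>>CN(c1ccncc1)n1ccc([CH2:3][O-:7])c1.[FeH+:6]<-1<-2(<-[C-]#[O+])<-[P:2](C)(CC[NH:4]2CC[P]1(C)C)C`. Take the left end of the substrate, a methyl group on a nitrogen. That nitrogen also holds a pyridine ring, through the carbon opposite the ring nitrogen, and it is bonded straight to the nitrogen of a pyrrole ring. Walk round the pyrrole ring and you reach a ring carbon carrying the aldehyde, where C3 is double-bonded to O7. Beyond the aldehyde lies the metal. In the starting complex Fe6 holds carbon monoxide and an amine pincer with two dimethylphosphino arms. Each arm runs from N4 through a pair of methylene groups to a phosphorus, and P2 is one of them. H6a and H6b both sit on Fe6, while H4 sits on N4. The step is the shift of a hydride from a pincer complex of iron to a carbonyl group, as far as the ion pair. As drawn, C3-H6a forms, and Fe6-H6a breaks. The source of both geometries and energies is a neural network potential named OrbMol v2. In the end form of the drawing, O7 carries a negative charge and Fe6 a positive one.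

The drawing leaves several matters open. Do the partners meet before the hydrogen moves? What spin does the iron complex carry? How far has H6a travelled at the top, and what is H4 doing by then? Does H6a part from Fe6 entirely at the finish, and where does H4 end up?

The two drawn molecules form one complex at the start. The complex was taken as a singlet throughout. No bond lengths are given for the start and the end, as too few were checked. At the top C3-H6a is 1.63 Å, and at the top Fe6-H6a is 1.64 Å. O7···H4 is 1.83 Å at the top, and at the top N4-H4 stands at 1.03 Å. O7-C3 reads 1.25 Å at the top, and Fe6-H6b is 1.55 Å at the top. Fe6-P2 comes to 2.17 Å at the top, and at the top Fe6-N4 stands at 2.06 Å. It is not drawn, but at the end H6a is still held by Fe6 as well. At the end H4 is still on N4 and holds O7, and the two ions lie together as a pair.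

Now the energies. OrbMol v2 aims to copy ωB97M-V/def2-TZVPD; a small network taught at that level on similar steps corrected the electronic energies. Zero-point energy is missing from the electronic energies, while a hydrogen moves in this step. The measure is gas-phase electronic energy, from the starting form. The step has to cross a 4.7 kcal/mol barrier. The barrier is counted from a single arrangement and conformer of the partners, and a lower one may exist. Counted from the start, the final form is 1.0 kcal/mol higher. That leaves 3.7 kcal/mol for the reverse step. This is one step of the cycle, from a complex treated as already formed.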